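What happens in this step: `c1cncc(c1)C(=O)N(C[CH:4]=[CH2:5])c1[c:8]cc(N2S(c3c(cccc3)S2(=O)=O)(=O)=O)cc1>>[c:8]12[CH2:5][CH:4]CN(c1ccc(N1S(=O)(=O)c3ccccc3S1(=O)=O)c2)C(c1cccnc1)=O`?

At the transition state, how long is the bond that joins the two reacting carbons? Begin with the drawing. The change drawn is a closure of a six-membered ring by an aryl radical onto an allyl group. In the reactant, C8 is the radical carbon, an aryl ring carbon right beside the carbon that bears the amide nitrogen. That nitrogen also carries the allyl group, whose double bond is C5-C4, with C5 as its terminal methylene. The amide carbonyl bears a pyridine ring, and the aryl ring also bears a ring nitrogen flanked by two sulfonyl groups.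

Now compare the two sides. One bond forms: C5-C8 closes the new ring. No bond breaks as drawn, and C5-C4 drops to a single bond, with the radical on C4 in the product.

Two questions are open. How close are C5 and C8 in the transition state, and how much has the double bond changed there? The allyl group gives the reference, with a C5-C4 distance of 1.32 Å at the path's start. The geometry that answers both questions has C5-C8 of length 2.35 Å at the saddle, alongside C5-C4 measuring 1.34 Å at the saddle point. The finished ring has C5-C8 of length 1.51 Å at the product end, with C5-C4 at 1.49 Å at the product end of the path.

How high is the barrier, and where does the step finish? Now for the energies: barriers start from the starting minimum, in gas-phase electronic energy. Behind the energies and structures stands OrbMol v2 (a neural network potential). The ring closure faces a barrier of 4.1 kcal/mol. It comes out with a -40.5 kcal/mol reaction energy, between the path's two minima. The barrier belongs to one starting conformer. The potential was built to copy ωB97M-V/def2-TZVPD.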